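`C[C:9]1=[CH:8][CH2:6][S:2](=O)(=O)[C@@H:1]1C`

Take the ring as drawn, and you count five atoms. S2 carries two oxygens and sits between C1 and C6. C1 has one hydrogen and a methyl group, C6 is a methylene, and C8 carries one hydrogen. C9, joined to C1, carries the second methyl group and the ring's double bond to C8. The reaction you have to follow is `C[C:9]1=[CH:8][CH2:6][S:2](=O)(=O)[C@@H:1]1C>>C/[C:9]([CH:8]=[CH2:6])=[CH:1]\C.O=[S:2]=O`. The step drawn here, read from left to right, is a cheletropic loss of sulfur dioxide from a 3-sulfolene to a diene.

What has to change? C6-S2 breaks and C1-S2 breaks, so the sulfur leaves with both its oxygens. C6-C8 rises to a double bond, C9-C1 rises to a double bond, and C8-C9 drops to a single bond.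

Where do the structures come from? The saddle point and the minima on both sides were optimised at B3LYP-D3(BJ)/def2-SVP in gas phase, and every other level you meet today is a single point on those geometries. Two questions stand open. How high is the barrier at each level, and how far does each number lie from the one at the geometry's own level?

You need the convention in place before any energy: energies are given in electronic energy at B3LYP-D3(BJ)/def2-SVP in the gas phase, unless something else is named, and a barrier is counted from the reactant at its lowest located minimum. Start at home, then. The calculation gives a barrier of 19.8 kcal/mol in electronic energy above the reactant at its lowest located minimum at B3LYP-D3(BJ)/def2-SVP in the gas phase. For the overall step you get a reaction energy in electronic energy between the separate, relaxed molecules of the two sides at B3LYP-D3(BJ)/def2-SVP in the gas phase that comes to 10.0 kcal/mol.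

Now keep the functional of the geometry's own level and change the basis set. The calculation arrives at a barrier of 22.6 kcal/mol in electronic energy above the reactant at its lowest located minimum at B3LYP-D3(BJ)/6-31G(d)//B3LYP-D3(BJ)/def2-SVP in the gas phase. The overall step stands at a reaction energy in electronic energy between the separate, relaxed molecules of the two sides at B3LYP-D3(BJ)/6-31G(d)//B3LYP-D3(BJ)/def2-SVP in the gas phase that comes to 13.7 kcal/mol. And the shift? Going from B3LYP-D3(BJ)/def2-SVP to B3LYP-D3(BJ)/6-31G(d)//B3LYP-D3(BJ)/def2-SVP, in electronic energy in the gas phase, raises the barrier, counted from the reactant at its lowest located minimum, by 2.8 kcal/mol.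

Next, hold that basis set and change the functional. Here the saddle point carries a barrier of 30.1 kcal/mol in electronic energy above the reactant at its lowest located minimum at M06-2X/6-31G(d)//B3LYP-D3(BJ)/def2-SVP in the gas phase. For the overall step you find a reaction energy in electronic energy between the separate, relaxed molecules of the two sides at M06-2X/6-31G(d)//B3LYP-D3(BJ)/def2-SVP in the gas phase that comes to 18.1 kcal/mol. What is the shift this time? Going from B3LYP-D3(BJ)/def2-SVP to M06-2X/6-31G(d)//B3LYP-D3(BJ)/def2-SVP, in electronic energy in the gas phase, raises the barrier, counted from the reactant at its lowest located minimum, by 10.3 kcal/mol.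

Hold that functional and change the basis set once more. You now read a barrier of 31.4 kcal/mol in electronic energy above the reactant at its lowest located minimum at M06-2X/def2-TZVP//B3LYP-D3(BJ)/def2-SVP in the gas phase. The overall step comes out with a reaction energy in electronic energy between the separate, relaxed molecules of the two sides at M06-2X/def2-TZVP//B3LYP-D3(BJ)/def2-SVP in the gas phase that comes to 18.7 kcal/mol. Against the starting number, going from B3LYP-D3(BJ)/def2-SVP to M06-2X/def2-TZVP//B3LYP-D3(BJ)/def2-SVP, in electronic energy in the gas phase, raises the barrier, counted from the reactant at its lowest located minimum, by 11.6 kcal/mol.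

One functional remains, on that same basis set. The saddle point stands at a barrier of 33.4 kcal/mol in electronic energy above the reactant at its lowest located minimum at ωB97M-V/def2-TZVP//B3LYP-D3(BJ)/def2-SVP in the gas phase. The overall step has a reaction energy in electronic energy between the separate, relaxed molecules of the two sides at ωB97M-V/def2-TZVP//B3LYP-D3(BJ)/def2-SVP in the gas phase that comes to 19.2 kcal/mol. And the last shift? Going from B3LYP-D3(BJ)/def2-SVP to ωB97M-V/def2-TZVP//B3LYP-D3(BJ)/def2-SVP, in electronic energy in the gas phase, raises the barrier, counted from the reactant at its lowest located minimum, by 13.6 kcal/mol.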